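Which bonds change between the labelled atoms in the step `CO/[C:3](=[N:6]\C)[N-:9][N+:7]#[C:8]C(C)(C)C>>CO[c:3]1[n:6](C)[c:8](C(C)(C)C)[n:7][n:9]1`, and what barrier does the calculation give for it?

As drawn, from left to right, this step is a ring closure of an N-imidoyl nitrile imine to a 4H-1,2,4-triazole.

C3 carries a methoxy group and is joined to N6 by a double bond and to N9 by a single bond. N6 carries a methyl group. C8 carries a tert-butyl group and is joined to N7 by a triple bond. The open chain of the reactant runs from N6 through C3, N9 and N7 to C8, with the formal negative charge on N9 and the formal positive charge on N7. The two ends of this chain, N6 and C8, are the atoms that bond: C8-N6 forms, the one new bond of the step. C3-N6 drops to a single bond, N9-C3 rises to a double bond, and C8-N7 drops to a double bond. The product `CO[c:3]1[n:9][n:7][c:8](C(C)(C)C)[n:6]1C` is neutral, with a five-membered ring of C3, N6, C8, N7 and N9, and N6 now bears C3, C8 and its methyl group.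

Counted from the reactant at its lowest located minimum: electronic energies, gas phase, geometries from B3LYP-D3(BJ)/def2-SVP throughout. Between B3LYP-D3(BJ)/def2-SVP and B3LYP-D3(BJ)/def2-TZVP this step's barrier moves by -0.2 kcal/mol: from 4.9 kcal/mol to 4.7 kcal/mol. The median move among 65 steps of its class computed alike is -0.2 kcal/mol; between -0.5 kcal/mol and +0.2 kcal/mol fall eight of ten moves: this step lies inside that span. In the median the class hardly moves, by -0.2 kcal/mol: what matters is the allowance; the barrier at B3LYP-D3(BJ)/def2-TZVP of a next step computed alike is estimated by its barrier at B3LYP-D3(BJ)/def2-SVP with the class's median added, give or take 0.4 kcal/mol: the sum lay that near in eight of ten or more of the steps counted. With no median added, this step's two barriers, 4.9 kcal/mol and 4.7 kcal/mol, are 0.2 kcal/mol apart; adding the median gives 4.7 kcal/mol and leaves 0.0 kcal/mol: within the allowance. This step is itself among the 65 steps counted.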